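Notes to self on this step. Around the reacting atoms in `CC[C:7]#[N+:9][CH2-:5].C[C:1]#[C:4]c1cccc(F)c1>>CC[C:7]1=[N:9][CH2:5][C:1](C)=[C:4]1c1cccc(F)c1`: an ethyl group on C7, two hydrogens on C5, a methyl group on C1, and on C4 a phenyl ring carrying fluorine meta to the alkyne. As drawn, from left to right, this step is a 1,3-dipolar cycloaddition of a nitrile ylide to an alkyne. The ylide is a chain of three atoms. C5 is the methylene end with the formal negative charge, N9 holds the formal positive charge, and a triple bond joins N9 to C7. The other molecule is an internal alkyne with its triple bond between C1 and C4. Two bonds form, one at each end of the ylide chain. C7-C4 forms between the ethyl-bearing carbon and the carbon with the fluorophenyl ring; C5-C1 forms between the methylene end and the methyl-bearing alkyne carbon. New in the product is a five-membered ring of C7, N9, C5, C1 and C4, and the formal charges are gone. The two triple bonds are now the ring's two double bonds, one between C7 and N9, the other between C4 and C1. C7 now bears C4 and the ethyl group, C4 bears C7 and the fluorophenyl ring, and C1 bears C5 and the methyl group. C5 is a ring methylene between N9 and C1. Counted from the separated molecules: electronic energies, gas phase, geometries from B3LYP-D3(BJ)/def2-SVP throughout. +1.7 kcal/mol: by so much this step's barrier moves from B3LYP-D3(BJ)/def2-SVP, 5.8 kcal/mol, to B3LYP-D3(BJ)/def2-TZVP, 7.5 kcal/mol. The median move among 415 steps of its class computed alike is +1.6 kcal/mol; between +1.3 kcal/mol and +2.2 kcal/mol fall eight of ten moves: this step lies inside that span. On a next step computed alike the B3LYP-D3(BJ)/def2-SVP barrier and the class's median together estimate the barrier that B3LYP-D3(BJ)/def2-TZVP would give, allowance 0.6 kcal/mol: no fewer than eight of ten counted steps lay within the allowance. If nothing is added, this step's barrier at B3LYP-D3(BJ)/def2-SVP is 1.7 kcal/mol off the one at B3LYP-D3(BJ)/def2-TZVP; the sum with the median, 7.4 kcal/mol, is 0.1 kcal/mol off, within the allowance. This step belongs to the 415 steps counted.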